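Look first at what hangs on the reacting carbons. In the diene `[CH2:8]=[CH:5]/[CH:7]=[CH:3]/OC` a methoxy group sits on C3, and the other end, C8, is a plain methylene. In the partner `C/[CH:2]=[CH:4]/C#N` the cyano group sits on C4 and a methyl group on C2. What has to happen? C8-C2 forms and C3-C4 forms, so a cyclohexene closes. C5-C7 rises to a double bond. C8-C5, C7-C3 and C2-C4 each drop to a single bond. At the endo transition state the reacting atoms make a ring of six.

How high would you put the climb from the drawings alone? The forecaster reasoned that the methoxy group enriches the diene while the cyano group depletes the alkene, and that this pairing should bring the barrier down. It thought that the methyl group on C2 would push it back up a little. For the reaction energy the forecaster reasoned that two pi bonds are traded for two sigma bonds, and it expected the conjugation given up on both partners to take something back.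

Now you need a convention: barriers are counted from the separated molecules; unless something else is named they are given in electronic energy, in the gas phase, at ωB97M-V/def2-TZVP//B3LYP-D3(BJ)/def2-SVP. For this saddle point the calculation gives a 19.9 kcal/mol barrier in electronic energy above the separated molecules at ωB97M-V/def2-TZVP//B3LYP-D3(BJ)/def2-SVP in the gas phase. On that height, the blind forecast of 21.0 kcal/mol for the barrier in electronic energy above the separated molecules at ωB97M-V/def2-TZVP//B3LYP-D3(BJ)/def2-SVP in the gas phase was 1.1 kcal/mol too high, which counts as a hit. The blind forecast of -36.0 kcal/mol for the reaction energy in electronic energy between the separate, relaxed molecules of the two sides at ωB97M-V/def2-TZVP//B3LYP-D3(BJ)/def2-SVP in the gas phase was 4.0 kcal/mol too high.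

Which other numbers carry the same name? Start with the kind of energy: going from electronic energy to electronic energy with zero-point energy at B3LYP-D3(BJ)/def2-SVP in the gas phase raises the barrier, counted from the separated molecules, by 2.0 kcal/mol. The enthalpy of activation is the enthalpy of the saddle point minus that of the starting molecules, thermal terms included. With it you get a 21.0 kcal/mol barrier in enthalpy above the separated molecules at ωB97M-V/def2-TZVP//B3LYP-D3(BJ)/def2-SVP in the gas phase. The free energy comes next, as a 35.3 kcal/mol barrier in free energy (harmonic, 1 atm) above the separated molecules at ωB97M-V/def2-TZVP//B3LYP-D3(BJ)/def2-SVP in the gas phase. Treat the low modes after Grimme and you read a 35.7 kcal/mol barrier in free energy (low modes after Grimme, 1 atm) above the separated molecules at ωB97M-V/def2-TZVP//B3LYP-D3(BJ)/def2-SVP in the gas phase. Change the standard state as well and the result is a 33.8 kcal/mol barrier in free energy (low modes after Grimme, 1 M) above the separated molecules at ωB97M-V/def2-TZVP//B3LYP-D3(BJ)/def2-SVP in the gas phase.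

And what of the level of theory? Here is the comparison: with the saddle point and the minima on both sides kept as optimised at B3LYP-D3(BJ)/def2-SVP, the barrier in electronic energy above the separated molecules in the gas phase comes to 13.3 kcal/mol at B3LYP-D3(BJ)/def2-SVP, 11.3 kcal/mol at PBE0-D3(BJ)/def2-SVP, 20.4 kcal/mol at ωB97X-D/def2-TZVP and 19.9 kcal/mol at ωB97M-V/def2-TZVP. Against the level of the geometry, set against B3LYP-D3(BJ)/def2-SVP, PBE0-D3(BJ)/def2-SVP//B3LYP-D3(BJ)/def2-SVP lowers the barrier, counted from the separated molecules, by 2.0 kcal/mol, both in electronic energy in the gas phase. For the other functional with a shift to quote, set against B3LYP-D3(BJ)/def2-SVP, ωB97X-D/def2-TZVP//B3LYP-D3(BJ)/def2-SVP raises the barrier, counted from the separated molecules, by 7.2 kcal/mol, both in electronic energy in the gas phase.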